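`C/[C:3]([CH3:1])=[C:5](\c1ncco1)[CH:4]=[O:9]`

Two methyl groups sit on C3, and an oxazole ring and a formyl group sit on C5, in the reaction `C/[C:3]([CH3:1])=[C:5](\c1ncco1)[CH:4]=[O:9]>>C[C:3](=[CH2:1])/[C:5](c1ncco1)=[CH:4]\[OH:9]`. The step drawn here, read from left to right, is a [1,5] sigmatropic shift of hydrogen from a methyl group, cis to the carbonyl group, to the oxygen of an enone or enal, giving a dienol. The reactant is an enal whose C3-C5 double bond carries no hydrogen on either carbon. C1 is the methyl carbon that bears H1, and the carbonyl carbon C4 holds one hydrogen beside O9. The oxazole ring is joined to C5 through its carbon between nitrogen and oxygen. The product is a dienol with its hydroxyl group on C4. H1 passes from C1 to O9, the two ends of the five-atom chain C1, C3, C5, C4 and O9. On the product side the O9-H1 bond is new and the C1-H1 bond is gone. C1-C3 rises to a double bond, and C1 is now a methylene end with two hydrogens. C3-C5 drops to a single bond, which links the two double bonds of the diene. C5-C4 rises to a double bond, and C4-O9 drops to a single bond. Across the C5-C4 double bond, as drawn, O9 stands cis to C3 and trans to the oxazole ring. A reaction energy is the difference between the reactant and the product, each at its lowest located minimum; the energies are electronic, in the gas phase; the two levels differ in how the energy is computed, not in the structures: the geometries are those of B3LYP-D3(BJ)/def2-SVP. From M06-2X/def2-TZVP to ωB97M-V/def2-TZVP this step's reaction energy goes from 3.6 kcal/mol to 5.1 kcal/mol: the reaction energy shifts by +1.5 kcal/mol. In this class, with 153 steps counted, the median shift is +1.8 kcal/mol, with eight of ten between +1.5 kcal/mol and +2.0 kcal/mol; among those counted, this step lies at the lower end of that span. Given a further step of the class, the estimate of the reaction energy at ωB97M-V/def2-TZVP is the value at M06-2X/def2-TZVP plus 1.8 kcal/mol, with a margin of 0.3 kcal/mol, that span's farthest reach from its median; the margin is on the shift between the two levels alone, not on how accurate either level is. This step by the rule: 3.6 kcal/mol plus 1.8 kcal/mol comes to 5.4 kcal/mol, where ωB97M-V/def2-TZVP gives 5.1 kcal/mol, a gap of 0.3 kcal/mol, inside the margin.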